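`COC(=O)[C:7]1=[C:6](C)[CH2:3][S@:4](=O)[O:5][CH2:9]1>>COC(=O)[C:7]([C:6](C)=[CH2:3])=[CH2:9].O=[S:4]=[O:5]`

`CC(C)C[C:7]1=[C:6](C)[CH2:3][S@@:4](=O)[O:5][CH2:9]1>>CC(C)C[C:7]([C:6](C)=[CH2:3])=[CH2:9].O=[S:4]=[O:5]`

Taken from left to right as drawn, each of the two reactions is a retro-hetero-Diels-Alder loss of sulfur dioxide from a sultine to a diene.

The single change between the two structures is the group on C7: the methoxycarbonyl member carries a methoxycarbonyl group there, the isobutyl member an isobutyl group. On the left-hand side of each reaction stands one molecule, a sultine with a six-membered ring of C3, S4, O5, C9, C7 and C6. On the right-hand side stand two molecules: an open-chain diene, which holds C3, C6, C7 and C9, and sulfur dioxide, which holds S4 and O5. In both members C3-S4 breaks and C9-O5 breaks. C3-C6 rises to a double bond, C7-C9 rises to a double bond, and O5-S4 rises to a double bond. C6-C7 drops to a single bond. The changed group sits on C7 on each side, and C7 is itself an atom whose bonds change. On the left-hand side C7 is a ring member; on the right-hand side it is an inner carbon of the diene, between C6 and C9. The group therefore stands directly on one such atom and next to two others, C6 and C9.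

The structures of reactants and products were optimised once, in the gas phase, and both media use them; right-hand side less left-hand side, taken between the separate, relaxed molecules of the two sides: that is either member's reaction energy; what is compared throughout is the electronic reaction energy at B3LYP-D3(BJ)/def2-SVP; reaction energies are ranked with their signs, the more negative being the lower, and not ranked at 1.0 kcal/mol or less apart.

Taken in the gas phase, the reaction energy is 16.9 kcal/mol in the methoxycarbonyl member's case and 18.2 kcal/mol in the isobutyl member's, so that the methoxycarbonyl member lies 1.3 kcal/mol lower.

The methoxycarbonyl member has a reaction energy of 17.3 kcal/mol in a conductor-like polarizable continuum model of toluene, the isobutyl member one of 18.5 kcal/mol, so that the methoxycarbonyl member lies 1.2 kcal/mol lower.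

On paper, the isobutyl member's reaction forwards and the methoxycarbonyl member's backwards add up to an exchange, whose energy is the isobutyl member's reaction energy less the methoxycarbonyl member's.

On going from the gas phase to the conductor-like model of toluene the reaction energy of the methoxycarbonyl member shifts by +0.4 kcal/mol, the one of the isobutyl member by +0.3 kcal/mol; the difference was +1.3 kcal/mol and becomes +1.2 kcal/mol: a change of 0.1 kcal/mol.

For this class the count runs over 306 pairs, which draw on 266 reactions: by size, reaction energies shift by 0.4 kcal/mol in the median and differences change by 0.2 kcal/mol; eight in ten differences change by no more than 0.4 kcal/mol; 159 pairs can be ranked in the gas phase, and in the conductor-like model of toluene the ranking is unchanged in 148, reversed in none and lost, as too close, in 11; this pair was itself counted for the class.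

If a further pair from the class is to be judged, the difference in the gas phase serves as the estimate in the conductor-like model of toluene, to within 0.4 kcal/mol eight times out of ten; the lower member stays the lower in 148 of 159 pairs that can be ranked; a difference changes by 0.2 kcal/mol in the median, a reaction energy on its own shifts by 0.4 kcal/mol: at least twice as much; what is measured is the change of medium, not the error of the continuum model.

Held against that rule, this pair's difference changes by 0.1 kcal/mol, within the rule's 0.4 kcal/mol; the methoxycarbonyl member stays the lower member, in the gas phase and in the conductor-like model of toluene.

How often such an estimate holds was counted on some computed cases of the class; for further cases it may hold less often.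

A basis as small as def2-SVP describes oxidised sulfur poorly. On the same geometries the more reliable ωB97M-V/def2-TZVP gives gas-phase reaction energies of +10.6 kcal/mol for the methoxycarbonyl member and +10.9 kcal/mol for the isobutyl member. By those values the two reaction energies are too close to rank. In toluene, by the same solvent shifts as above, they become +11.0 kcal/mol for the methoxycarbonyl member and +11.2 kcal/mol for the isobutyl member, so there the two reaction energies are too close to rank.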